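At the reactant end of the path no bond has started to change, and two separate molecules are present. The reaction as drawn is `C[N-:2][N+:7]#[C:4]C(F)(F)F.C[C:1]#[C:3]C=O>>C[n:2]1[n:7][c:4](C(F)(F)F)[c:3](C=O)[c:1]1C`. As drawn, from left to right, this step is a 1,3-dipolar cycloaddition of a nitrile imine to an alkyne. The nitrile imine offers an open chain of three reacting atoms: C4, N7 and N2. C4 is joined to N7 by a triple bond as drawn, and N7 is joined to N2 by a single bond. The formal charges stand on the two nitrogens, a positive one on N7 and a negative one on N2. N2 carries a methyl group. C4 carries a trifluoromethyl group, whose carbon holds three fluorine atoms. N7 carries no substituent. The alkyne offers two reacting atoms, C1 and C3, linked by a triple bond as drawn. C1 carries a methyl group, and C3 carries a formyl group, whose carbon is bonded directly to C3. Each end of the chain and each end of the alkyne thus bears one group, and the central N7 bears none.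

Two new bonds link the molecules. C4-C3 forms between the carbon bearing the trifluoromethyl group and the carbon bearing the formyl group. N2-C1 forms between the nitrogen bearing one methyl group and the carbon bearing the other. These two bonds tie both ends of the chain to both ends of the alkyne. At the saddle point the reacting atoms form a ring of five atoms. The product is a neutral molecule with a five-membered ring, read round as N2, N7, C4, C3 and C1: two neighbouring nitrogens and three carbons. Every substituent stays on the atom that carried it in the reactants. C3, with its formyl group, stands between C4, with its trifluoromethyl group, and C1, with its methyl group. C1 is bonded to N2, so the two methyl groups stand on neighbouring ring atoms. C4-N7, C3-C1 and N7-N2 remain as ring bonds of the product, and none of the three breaks.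

A bond's progress is the share made of its change in Wiberg bond order from end to end of the path; the energies, electronic, in the gas phase, at B3LYP-D3(BJ)/def2-SVP, count from the complex of the two partners. The barrier comes to 11.9 kcal/mol, the reaction energy to -112.6 kcal/mol. The saddle point in numbers: C4-C3 2.38 Å (bond order 0.19) and N2-C1 2.35 Å (bond order 0.21). There the two forming bonds have come 16% of their way on the mean; in its class, 149 steps computed alike, the median is 15% and eight of ten lie between 13% and 17%: this step lies at the upper edge of that span, within a point of its end. Halved at the median of their reaction energies, -107.9 kcal/mol, these steps show a median of 14% at the saddle points of the more downhill half and of 16% in the other half: 2 points apart, the more downhill half the less far along, but step by step the tie is weak (a correlation of +0.44 between reaction energy and progress; under +0.50): in this class the two halves do not part clearly; this step is of the more downhill half. Three classes computed alike, in the order of their median reaction energies, each with that median and with the median of how far the bonds have come at its saddle points: this step's class, 149 steps: -107.9 kcal/mol, 15%; a propargyl Claisen-type [3,3]-sigmatropic rearrangement to an allene, 120 steps: -24.9 kcal/mol, 38%; a loss of dinitrogen from a 2,5-disubstituted tetrazole to a nitrile imine, 74 steps: +20.4 kcal/mol, 68%. Within 2 points of the median of this step's class: there lie eight of ten or more of its steps, and so much a next step of the class has to allow for.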